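`C[C:6](=[O:7])/[CH:1]=[CH:9]\[O:5][CH:4]=O>>C/[C:6]([O:7][CH:4]=O)=[CH:1]/[CH:9]=[O:5]`

`C[C:6](=[O:7])/[CH:1]=[CH:9]\[O:5][C:4](=O)c1ccccn1>>C/[C:6]([O:7][C:4](=O)c1ccccn1)=[CH:1]/[CH:9]=[O:5]`

Taken from left to right as drawn, the one reaction is a 1,5-shift of an acyl group between the two oxygens of an enol ester of a 1,3-dicarbonyl compound and so is the other.

The single change between the two structures is on C4: the hydrogen member carries a hydrogen atom there, and the 2-pyridyl member carries a pyridine ring, bonded to C4 through the ring carbon next to the ring nitrogen. On the left-hand side of each reaction, the acyl group built on C4 is bonded to O5, the oxygen on C9, and O7 is the ketone oxygen on C6. On the right-hand side, the same acyl group is bonded to O7, the ester oxygen on C6, and O5 is the aldehyde oxygen on C9. For both reactions, the right-hand side has the new bond O7-C4, and O5-C4 is lost. C6-C1 rises to a double bond, C9-O5 rises to a double bond, O7-C6 drops to a single bond, and C1-C9 drops to a single bond. On both sides the changed group stands on C4 itself, an atom whose bonds change, and the ring nitrogen of the 2-pyridyl member lies two bonds from C4.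

A difference of 1.0 kcal/mol or less is too close to call; above that, the lower reaction energy is the more negative or less positive one; the reaction energies compared are electronic ones, from the single level B3LYP-D3(BJ)/def2-SVP; reactants and products keep their gas-phase structures, and the solvent model is applied to these in a single-point calculation; one definition serves both members: right-hand side less left-hand side, taken between the reactant and the product, each at its lowest located minimum. The reaction energies in the gas phase are 2.7 kcal/mol (the hydrogen member) and 3.9 kcal/mol (the 2-pyridyl member); the two differ by 1.2 kcal/mol, with the hydrogen member the lower. In a conductor-like polarizable continuum model of acetonitrile the hydrogen member shows a reaction energy of 2.6 kcal/mol, the 2-pyridyl member one of 3.3 kcal/mol, 0.7 kcal/mol from each other: no lower member is named. Run the 2-pyridyl member's reaction forwards and the hydrogen member's backwards, on paper: the energy of that exchange is the 2-pyridyl member's reaction energy less the hydrogen member's. The hydrogen member's reaction energy shifts by -0.1 kcal/mol between the gas phase and the conductor-like model of acetonitrile; the 2-pyridyl member's shifts by -0.6 kcal/mol; that takes the difference from +1.2 kcal/mol to +0.7 kcal/mol: a change of 0.5 kcal/mol. Within the class (292 counted pairs from 222 reactions), the median sizes are 0.2 kcal/mol for the shift of a reaction energy and 0.3 kcal/mol for the change of a difference; in eight pairs out of ten the change stays at 0.9 kcal/mol or less; a lower member is named in the gas phase in 76 pairs; in the conductor-like model of acetonitrile that member stays lower in 55, gives way in none, and the call is too close in 21; this pair was itself counted. On a further pair from this class, take the difference as it stands in the gas phase and use that value in the conductor-like model of acetonitrile: eight pairs out of ten stay within 0.9 kcal/mol; the ranking is kept in 55 of 76 ranked pairs; in this class one reaction energy alone shifts no more than a difference changes: 0.2 kcal/mol against 0.3 kcal/mol in the median; the counts compare one setting with the other and give no verdict on the continuum model. The rule, applied to this pair, misses by 0.5 kcal/mol, within the 0.9 kcal/mol allowed; the ranking that can be given in the gas phase, with the hydrogen member lower, is too close to call in the conductor-like model of acetonitrile.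

How often such an estimate holds was counted on some computed cases of the class; for further cases it may hold less often.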